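A: One bond has to be made in `CS(=O)(=O)[C-:9]([N+:2](C)=[CH2:6])[C:7](C(F)(F)F)=[O:5]>>CS(=O)(=O)[C:9]1=[C:7](C(F)(F)F)[O:5][CH2:6][N:2]1C`: C6-O5 forms. Three more change with it: N2-C6 drops to a single bond, C7-O5 drops to a single bond, and C9-C7 rises to a double bond. The trifluoromethyl group stands on C7, the methylsulfonyl group on C9 and a methyl group on N2. The reactant carries a formal plus on N2 and a formal minus on C9, and the product carries neither. As drawn, from left to right, this step is a ring closure of an acyl azomethine ylide to a 4-oxazoline.

B: How high is the saddle point on the way to that ring, and which number do we call the barrier?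

A: Our convention first: unless something else is named, barriers are counted from the reactant at its lowest located minimum and given in electronic energy, in the gas phase, at ωB97M-V/def2-TZVP//B3LYP-D3(BJ)/def2-SVP. The calculation places the step at a 3.0 kcal/mol barrier at ωB97M-V/def2-TZVP//B3LYP-D3(BJ)/def2-SVP in the gas phase, in electronic energy, above the reactant at its lowest located minimum.

B: And going on, one kind of energy at a time?

A: Zero-point energy brings a 3.0 kcal/mol barrier at ωB97M-V/def2-TZVP//B3LYP-D3(BJ)/def2-SVP in the gas phase, in electronic energy with zero-point energy, above the reactant at its lowest located minimum. Enthalpy comes out as a 2.5 kcal/mol barrier at ωB97M-V/def2-TZVP//B3LYP-D3(BJ)/def2-SVP in the gas phase, in enthalpy, above the reactant at its lowest located minimum.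

B: Free energy next?

A: The harmonic treatment yields a 3.5 kcal/mol barrier at ωB97M-V/def2-TZVP//B3LYP-D3(BJ)/def2-SVP in the gas phase, in free energy (harmonic, 1 atm), above the reactant at its lowest located minimum.

B: And the low modes?

A: Treated after Grimme, they give a 3.5 kcal/mol barrier at ωB97M-V/def2-TZVP//B3LYP-D3(BJ)/def2-SVP in the gas phase, in free energy (low modes after Grimme, 1 atm), above the reactant at its lowest located minimum.

B: What is the standard state about?

A: For a dissolved species, the standard state of a free energy is a fixed reference concentration of that species, where a gas is referred to a fixed pressure. On that footing the harmonic treatment returns a 3.5 kcal/mol barrier at ωB97M-V/def2-TZVP//B3LYP-D3(BJ)/def2-SVP in the gas phase, in free energy (harmonic, 1 M), above the reactant at its lowest located minimum. The Grimme treatment on that footing has a 3.5 kcal/mol barrier at ωB97M-V/def2-TZVP//B3LYP-D3(BJ)/def2-SVP in the gas phase, in free energy (low modes after Grimme, 1 M), above the reactant at its lowest located minimum.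

B: All of these count from the reactant at its lowest located minimum. From where else can the count start?

A: The minimum at the reactant end of the path is a starting point of its own, and from it the calculation finds a 2.6 kcal/mol barrier at ωB97M-V/def2-TZVP//B3LYP-D3(BJ)/def2-SVP in the gas phase, in electronic energy, above the minimum at the reactant end of the path.

B: Where does the step lead?

A: The step has a reaction energy of -6.7 kcal/mol at B3LYP-D3(BJ)/def2-SVP in the gas phase, in electronic energy, between the minima at the two ends of the path. It also has a reaction energy of -12.1 kcal/mol at ωB97M-V/def2-TZVP//B3LYP-D3(BJ)/def2-SVP in the gas phase, in electronic energy, between the minima at the two ends of the path.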